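Both reactions join a ketene that carries a carbonyl group to one and the same ketone, and the drawn structures already show where the two cases part. The propanoyl member is drawn as `CCC(=O)[C:9](=[O:1])[CH:7]=[C:3]=[O:8].C[C:2](C(F)(F)F)=[O:10]>>CCC(=O)[C:9]1=[CH:7][C:3](=[O:8])[O:10][C@:2](C)(C(F)(F)F)[O:1]1`, and the 4-chlorophenyl member as `Clc1ccc([C:9]([CH:7]=[C:3]=[O:8])=[O:1])cc1.C[C:2](C(F)(F)F)=[O:10]>>C[C@@:2]1(C(F)(F)F)[O:1][C:9](c2ccc(Cl)cc2)=[CH:7][C:3](=[O:8])[O:10]1`. In each, O1 is the oxygen of the carbonyl group at C9, C3 is the central carbon of the ketene, and O10 and C2 make up the carbonyl group of the ketone, with C2 bearing a methyl and a trifluoromethyl group. Two bonds form, O1-C2 and C3-O10, and a ring closes through them. As drawn, C9-C7 rises to a double bond, while O1-C9, C7-C3 and C2-O10 each drop to a single bond.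

The one change is the group on C9: a propanoyl group in one member, which puts a second carbonyl group directly on that atom, and a 4-chlorophenyl ring in the other. C9 forms no new bond to a further atom, but it is bonded to O1, which does, and its own bonds to O1 and C7 both change.

The forecaster reasoned that the ring would only modestly stabilise the charge gathering on O1 and C7. It reasoned that the acyl group would be a far stronger acceptor of electrons and would make C3 more electrophilic toward the ketone oxygen. The forecaster concluded that the propanoyl member would have the lower barrier and would lie below the other by a stated gap.

Unless something else is named, an energy here is an electronic energy at ωB97M-V/def2-TZVP on geometries from B3LYP-D3(BJ)/def2-SVP in the gas phase, and a barrier is counted from the separated molecules. The blind forecast that the propanoyl member would have the lower barrier does not hold: the barrier in electronic energy above the separated molecules at ωB97M-V/def2-TZVP//B3LYP-D3(BJ)/def2-SVP in the gas phase for the 4-chlorophenyl member, 3.6 kcal/mol, is lower than that for the propanoyl member, 6.1 kcal/mol. As for the size of the gap, the blind forecast of 2.0 kcal/mol for the gap by which the propanoyl member would lie below the other, both barriers taken in electronic energy above the separated molecules at ωB97M-V/def2-TZVP//B3LYP-D3(BJ)/def2-SVP in the gas phase, came out 4.5 kcal/mol too large. Going from one member to the other, the barrier in electronic energy above the separated molecules at ωB97M-V/def2-TZVP//B3LYP-D3(BJ)/def2-SVP in the gas phase of the propanoyl member lies 2.5 kcal/mol above that of the 4-chlorophenyl member.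

The transition states come next. By bond order is meant the Wiberg bond order in the IAO basis, by charge the IAO charge, at B3LYP-D3(BJ)/def2-SVP. O1 is bonded to C9, and the bond it forms is therefore the one to set beside the bond at the ketene carbon. In the 4-chlorophenyl member, C3-O10 and O1-C2 are about equally far along at the transition state of the 4-chlorophenyl member. For the other case, C3-O10 and O1-C2 are about equally far along at the transition state of the propanoyl member. Placed along the path, the transition state is early in both members. The two members are about the same in the mean share of their change in bond order that the two forming bonds have made, the charge on O1, the charge on C3, the charge on C2, the charge on O10 and the synchronicity, all at the transition state.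

The step ends in the ring products, `CCC(=O)C1=CC(=O)O[C@](C)(C(F)(F)F)O1` for the propanoyl member and `C[C@]1(C(F)(F)F)OC(=O)C=C(c2ccc(Cl)cc2)O1` for the 4-chlorophenyl member. At that end of the step, the reaction energy in electronic energy between the separate, relaxed molecules of the two sides at ωB97M-V/def2-TZVP//B3LYP-D3(BJ)/def2-SVP in the gas phase for the propanoyl member, -26.1 kcal/mol, is higher than that for the 4-chlorophenyl member, -30.4 kcal/mol.

Finally, the energies on which the geometries were obtained can be set beside those above: the barrier in electronic energy above the separated molecules at B3LYP-D3(BJ)/def2-SVP in the gas phase for the 4-chlorophenyl member, -2.6 kcal/mol, is lower than that for the propanoyl member, 0.2 kcal/mol.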